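`COC(=O)c1ccc([CH2:9][CH2:3][S@:2](C)=[O:8])cc1`

I start with the atoms that will change. C9 is a benzylic carbon. It carries the benzene ring, with the methyl ester para to it, and it carries H9. Next to it stands C3, a methylene. C3 is bonded to S2. S2 holds a methyl group and O8, and it is drawn with a defined configuration.

Now the whole step as drawn: `COC(=O)c1ccc([CH2:9][CH2:3][S@:2](C)=[O:8])cc1>>COC(=O)c1ccc([CH:9]=[CH2:3])cc1.C[S:2][OH:8]`.

I read the changes off the two sides. H9-O8 forms. H9-C9 breaks. C3-S2 breaks. C9-C3 rises to a double bond, and S2-O8 drops to a single bond. The ring and the ester keep all their drawn bonds. One molecule goes in and two come out: the alkene with C9 and C3 as its two carbons, and a small sulfur fragment in which S2 holds the methyl group and O8, and O8 holds the former H9.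

The step drawn here, read from left to right, is a sulfoxide syn elimination.

That settles the drawing, so I turn to the energy. How high is the saddle point of this step? From where do I count it? What happens to the number when the level changes, and when the medium changes?

I fix the convention now. Energies are given in electronic energy at ωB97M-V/def2-TZVP//B3LYP-D3(BJ)/def2-SVP in the gas phase, unless something else is named, and a barrier is counted from the reactant at its lowest located minimum. The step then has a barrier in electronic energy above the reactant at its lowest located minimum at ωB97M-V/def2-TZVP//B3LYP-D3(BJ)/def2-SVP in the gas phase that comes to 33.8 kcal/mol.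

Next, the zero. One molecule reacts here, so I have no pair of partners to count from. The path does have a starting point of its own at its reactant end. From it I get a barrier in electronic energy above the minimum at the reactant end of the path at ωB97M-V/def2-TZVP//B3LYP-D3(BJ)/def2-SVP in the gas phase that comes to 33.1 kcal/mol.

Now I hold the structures still and change only the level. Keeping the structures of the saddle point and of the minima on both sides as B3LYP-D3(BJ)/def2-SVP gave them, the barrier in electronic energy above the reactant at its lowest located minimum in the gas phase is 22.8 kcal/mol at B3LYP-D3(BJ)/def2-SVP, 26.4 kcal/mol at B3LYP/6-31G(d), 29.7 kcal/mol at PBE0-D3(BJ)/def2-TZVP, 29.0 kcal/mol at ωB97X-D/6-311+G(d,p) and 33.8 kcal/mol at ωB97M-V/def2-TZVP.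

I take the level of the geometry as my reference and go through the shifts one at a time. Going from B3LYP-D3(BJ)/def2-SVP to B3LYP/6-31G(d)//B3LYP-D3(BJ)/def2-SVP, in electronic energy in the gas phase, raises the barrier, counted from the reactant at its lowest located minimum, by 3.6 kcal/mol. I move to the next comparison. Going from B3LYP-D3(BJ)/def2-SVP to PBE0-D3(BJ)/def2-TZVP//B3LYP-D3(BJ)/def2-SVP, in electronic energy in the gas phase, raises the barrier, counted from the reactant at its lowest located minimum, by 6.9 kcal/mol. One more remains. Going from B3LYP-D3(BJ)/def2-SVP to ωB97X-D/6-311+G(d,p)//B3LYP-D3(BJ)/def2-SVP, in electronic energy in the gas phase, raises the barrier, counted from the reactant at its lowest located minimum, by 6.2 kcal/mol.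

Last, the medium. What does a continuum around the molecule do to the count? Going from the gas phase to a conductor-like polarizable continuum model of acetonitrile at B3LYP-D3(BJ)/def2-SVP, in electronic energy, raises the barrier, counted from the reactant at its lowest located minimum, by 1.9 kcal/mol. I check the other solvent as well. Going from the gas phase to the SMD (solvation model based on density) continuum model of toluene at B3LYP-D3(BJ)/def2-SVP, in electronic energy, moves the barrier, counted from the reactant at its lowest located minimum, by 0.5 kcal/mol, which counts as about the same.

Where does the step lead? The step shows a 0.9 kcal/mol reaction energy in electronic energy between the minima at the two ends of the path at B3LYP-D3(BJ)/def2-SVP in the gas phase. It shows a 10.1 kcal/mol reaction energy in electronic energy between the minima at the two ends of the path at ωB97M-V/def2-TZVP//B3LYP-D3(BJ)/def2-SVP in the gas phase.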